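The forecaster could see the drawn structures, the list of bonds that change, and the method to be used. It could see no energy, no distance and no bond order from the calculation.

The starting material is `C=C(NC)OC`, written with labels as `C=[C:6]([O:8]C)[NH:5][CH3:9]`. The carbon C6 carries three things: a terminal methylene group through a double bond, a methoxy group through O8, and the nitrogen N5. N5 in turn carries one hydrogen and the methyl carbon C9, and H9 is one of the hydrogens on C9. The products are methanol, `C[OH:8]`, and the fragment `C=[C-:6][NH+:5]=[CH2:9]`, drawn with a positive formal charge on N5 and a negative one on C6. To get there, C9-H9 breaks, O8-H9 forms and C6-O8 breaks. The atoms H9, C9, N5, C6 and O8 make up a ring of five at the transition state.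

The forecaster reasoned that the hydrogen to be moved comes off an ordinary methyl group on nitrogen and should be held tightly. It thought that the oxygen would have to pick up this hydrogen while leaving a vinylic carbon that ends up formally negative. The forecaster judged that a product with separated charges and nothing around it to help should cost a great deal of energy. It assumed that the way back, methanol adding across the charged fragment, would be easy. The forecaster concluded that the forward barrier should be that energy cost plus a small extra. On the geometry, the forecaster argued that so costly a step should have a saddle point looking like the products. It expected C9-H9 to be stretched there and O8-H9 to be already short.

Now the calculation, geometry before energy. At the reactant end it gives C9-H9 at 1.10 Å at the reactant end of the path and C6-O8 at 1.37 Å. At the saddle point it gives 1.18 Å for O8-H9 and 2.27 Å for C6-O8 and 1.46 Å for C9-H9 at the transition state. In the finished methanol it gives O8-H9 at 0.97 Å at the product end of the path.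

For the bookkeeping of how the bonds change, by bond order is meant the Wiberg bond order in the IAO basis, by charge the IAO charge, at B3LYP-D3(BJ)/def2-SVP. The calculation gives a bond order of 0.48 for O8-H9 at the transition state and a bond order of 0.43 for C9-H9. For the two bonds to the moving hydrogen, O8-H9 and C9-H9 are about equally far along at the transition state. Between the two breaking bonds, the bond order of C9-H9 at the transition state, 0.43, is larger than that of C6-O8, 0.21. Across the whole set, on average the three forming and breaking bonds stand at 66% of their change in bond order at the transition state. As for the course of the path, along the path the bonds change in one stage.

The charges show where the electrons sit during the transfer. On the oxygen the calculation gives -0.36 e on O8 at the reactant end of the path and -0.55 e on O8 at the transition state. On the methyl carbon it gives -0.27 e on C9 at the reactant end of the path and -0.45 e on C9 at the transition state.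

Then the energies: energies are given in electronic energy at M06-2X/def2-TZVP//B3LYP-D3(BJ)/def2-SVP in the gas phase, unless something else is named, and a barrier is counted from the minimum at the reactant end of the path. For the climb the calculation gives a barrier of 86.4 kcal/mol in electronic energy above the minimum at the reactant end of the path at M06-2X/def2-TZVP//B3LYP-D3(BJ)/def2-SVP in the gas phase. For the step from end to end it gives a reaction energy of 70.1 kcal/mol in electronic energy between the minima at the two ends of the path at M06-2X/def2-TZVP//B3LYP-D3(BJ)/def2-SVP in the gas phase.

That leaves the guesses, taken one by one. On the height of the climb, the blind forecast of 58.0 kcal/mol for the barrier in electronic energy above the minimum at the reactant end of the path at M06-2X/def2-TZVP//B3LYP-D3(BJ)/def2-SVP in the gas phase came out 28.4 kcal/mol too low. On where the saddle point lies, the blind forecast that the transition state would be late holds: the saddle point is late. On the new bond to oxygen, the blind forecast of 1.15 Å for O8-H9 at the transition state came out 0.03 Å too short, which counts as a hit. On the bond from the methyl carbon, the forecast of 1.45 Å for C9-H9 came out 0.01 Å too short, which counts as a hit.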